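`C/[N:4]=[CH:5]/[O:6][c:7]1ccc(-c2cccc([N+](=O)[O-])c2)cn1`

Each molecule has a pyridine ring. Its carbon C7 stands next to the ring nitrogen and carries O6. O6 is joined to C5, a carbon with one hydrogen, and C5 is double-bonded to N4, which bears a methyl group. The 3-nitrophenyl member is drawn as `C/[N:4]=[CH:5]/[O:6][c:7]1ccc(-c2cccc([N+](=O)[O-])c2)cn1>>C[N:4]([CH:5]=[O:6])[c:7]1ccc(-c2cccc([N+](=O)[O-])c2)cn1`, and the hydrogen member as `C/[N:4]=[CH:5]/[O:6][c:7]1ccccn1>>C[N:4]([CH:5]=[O:6])[c:7]1ccccn1`. In both, C7-N4 forms and C7-O6 breaks, while O6-C5 rises to a double bond and C5-N4 drops to a single bond.

What is changed? The ring position para to C7 holds a 3-nitrophenyl group in one member and hydrogen in the other. That position is joined to none of the reacting atoms.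

What should such a group do from there? The forecaster pictured a transition state like the anionic intermediate of nucleophilic aromatic substitution. It expected negative charge to spread over the pyridine nitrogen and the ring positions ortho and para to C7. An aryl group para to C7 should take some of that charge into its own pi system. The forecaster argued that the nitro group would make this phenyl a better acceptor by inductive withdrawal. The reactant should profit less, with little charge at C7 to delocalize. The forecaster judged that the biaryl link and the meta nitro group would weaken the effect. It expected the 3-nitrophenyl member to have the lower barrier and guessed a definite size for the gap.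

The level is ωB97M-V/def2-TZVP//B3LYP-D3(BJ)/def2-SVP in the gas phase, the energies are given in electronic energy and a barrier is counted from the reactant at its lowest located minimum, unless something else is named. On the direction of the effect, the blind forecast that the 3-nitrophenyl member would have the lower barrier holds: the barrier in electronic energy above the reactant at its lowest located minimum at ωB97M-V/def2-TZVP//B3LYP-D3(BJ)/def2-SVP in the gas phase for the hydrogen member, 39.7 kcal/mol, is higher than that for the 3-nitrophenyl member, 38.5 kcal/mol. The blind forecast of 2.0 kcal/mol for the gap by which the 3-nitrophenyl member would lie below the other, both barriers taken in electronic energy above the reactant at its lowest located minimum at ωB97M-V/def2-TZVP//B3LYP-D3(BJ)/def2-SVP in the gas phase, came out 0.8 kcal/mol too large, which counts as a hit. From one member to the other, the barrier in electronic energy above the reactant at its lowest located minimum at ωB97M-V/def2-TZVP//B3LYP-D3(BJ)/def2-SVP in the gas phase of the 3-nitrophenyl member lies 1.2 kcal/mol below that of the hydrogen member.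

Now the transition state of each member. Bond orders are Wiberg bond orders in the IAO basis, at B3LYP-D3(BJ)/def2-SVP. How far have C7-N4 and C7-O6 come? The two members are about the same in the mean share of their change in bond order that the two forming and breaking bonds have made, the share of its change in bond order that C7-N4 has made and the share of its change in bond order that C7-O6 has made, all at the transition state. Within the hydrogen member, at the transition state of the hydrogen member, C7-O6 and C7-N4 are about equally far along.

How evenly do the two bonds change? The synchronicity at the transition state of the hydrogen member, 1.00, is larger than that at the transition state of the 3-nitrophenyl member, 0.94.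

Where on the path does the saddle point stand? The transition state is central in both members.

And where does the step end? The reaction energy in electronic energy between the reactant and the product, each at its lowest located minimum at ωB97M-V/def2-TZVP//B3LYP-D3(BJ)/def2-SVP in the gas phase for the hydrogen member, -22.1 kcal/mol, and that for the 3-nitrophenyl member, -21.6 kcal/mol, are about the same.

Finally, the barrier in electronic energy above the reactant at its lowest located minimum at B3LYP-D3(BJ)/def2-SVP in the gas phase for the hydrogen member, 40.0 kcal/mol, is higher than that for the 3-nitrophenyl member, 38.8 kcal/mol.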